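In the step `c1(NC2CCCCC2)nc(-c2c[nH]c3c2cccn3)cc(OC[CH:6]=[CH2:8])[c:4]1>>c1(cc2OC[C@@H:6]([c:4]2c(n1)NC1CCCCC1)[CH2:8])-c1c[nH]c2c1cccn2`, which bonds change, what does the transition state look like, and what is the barrier?

C6-C4 has to form, and no bond has to break. C8-C6, the double bond of the allyl group, drops to a single bond. In kind, the step is a five-membered ring closure by an aryl radical on an allyl group.

C4 is the radical carbon of the pyridine ring. Its two neighbours in that ring bear the allyloxy oxygen and the cyclohexylamino group. C6 is the inner alkene carbon of the allyl group and carries the methylene group bound to oxygen, while C8 is the terminal carbon. In the product, C6 is a stereocentre in the new ring, and C8 is a methylene carbon bearing the unpaired electron outside that ring. The new ring is five-membered and holds the ether oxygen.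

Two questions arise at this point. How long is the forming bond at the transition state, and how long is the allyl double bond there? The saddle point shows C6-C4 measuring 2.32 Å at the transition state and C8-C6 measuring 1.34 Å at the saddle. What do the same two bonds measure in the structures on either side? The allyl bond has C8-C6 measuring 1.32 Å at the path's start, beside C8-C6 of length 1.48 Å at the path's product end. For the new bond, the computation returns C6-C4 measuring 1.51 Å at the path's product end.

The energies remain. Geometries and energies stem from OrbMol v2, a neural network potential. In what comes next, barriers start from the minimum at the start of the path, in gas-phase electronic energy. How high does the barrier lie? The ring closure has a 2.2 kcal/mol barrier. And what is the energy balance of the step? The closure comes with a reaction energy of -34.5 kcal/mol, between the two end minima. The path started from a single initial conformer. The potential approximates ωB97M-V/def2-TZVPD.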